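Let us start with what the two paths share. On the left you always have the same two molecules: the alkyne `C[C:7]#[CH:9]` and the sulfenic acid `CC(C)[S:8][OH:3]`. Look at the sulfenic acid. Its sulfur, S8, carries an isopropyl group and the oxygen O3, and O3 carries the hydrogen H3. In both paths O3-H3 breaks, S8 bonds to one carbon of the alkyne, and H3 goes to the other carbon. O3 stays on sulfur, and the single bond O3-S8 becomes a double bond. The triple bond C7-C9 becomes a double bond. Every atom you need is in that one picture.

So where do the paths part? They part at the choice of carbon. C7 carries the methyl group and C9 carries a hydrogen of its own. On the sulfur at less substituted carbon path, C9-S8 forms and C7-H3 forms, and you arrive at `C/[CH:7]=[CH:9]/[S@:8](=[O:3])C(C)C`. On the sulfur at more substituted carbon path, the roles swap: C7-S8 forms and C9-H3 forms, and you arrive at `C=C(C)[S@@](=O)C(C)C`. Same atoms, two different products.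

That leaves you with two questions. How far have the changing bonds come at each transition state? And how high is each barrier? Let us take them in turn, and we need a yardstick for the bonds: the bond orders are of Wiberg's kind, in the IAO basis, at B3LYP-D3(BJ)/def2-SVP.

Begin with sulfur going to C9. How far has the new carbon-sulfur bond come? C9-S8 has made 46% of its change in bond order at the transition state of the sulfur at less substituted carbon path. And the new bond to hydrogen? C7-H3 has made 36% of its change in bond order. What about the bond that breaks, as set against that one? At the transition state of the sulfur at less substituted carbon path, O3-H3 and C7-H3 are about equally far along.

Now send sulfur to C7 and ask the same things. C7-S8 has made 43% of its change in bond order at the transition state of the sulfur at more substituted carbon path. For the hydrogen on the terminal carbon, C9-H3 has made 37% of its change in bond order. And the breaking bond? O3-H3 and C9-H3 are about equally far along at the transition state of the sulfur at more substituted carbon path.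

With the bonds followed, you can turn to energies. Here is the convention for all of them: here the level is ωB97M-V/def2-TZVP//B3LYP-D3(BJ)/def2-SVP in the gas phase, energies are told in electronic energy and a barrier is measured from the separated molecules, save where something else is named.

How high is each barrier, then? From the sulfur at more substituted carbon path to the sulfur at less substituted carbon path the barrier in electronic energy above the separated molecules at ωB97M-V/def2-TZVP//B3LYP-D3(BJ)/def2-SVP in the gas phase goes up by 2.4 kcal/mol, from 14.4 kcal/mol to 16.8 kcal/mol. That gives you the verdict of the calculation: the sulfur at more substituted carbon path is favoured over the sulfur at less substituted carbon path, of the paths computed.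

Where do the two transition states stand on their paths? The transition state is early in both paths. And how do their bond changes compare? The two paths are about the same in the mean share of their change in bond order that the three forming and breaking bonds have made, the share of its change in bond order that O3-H3 has made and the synchronicity, all at the transition state.

What about the two products, the vinyl groups on sulfur with their different attachment? The reaction energy in electronic energy between the separate, relaxed molecules of the two sides at ωB97M-V/def2-TZVP//B3LYP-D3(BJ)/def2-SVP in the gas phase on the sulfur at more substituted carbon path, -30.8 kcal/mol, and that on the sulfur at less substituted carbon path, -30.2 kcal/mol, are about the same.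

Beside that gap in the barriers you can place one further comparison, and you may weigh the two yourself: the barrier in electronic energy above the separated molecules at B3LYP-D3(BJ)/def2-SVP in the gas phase on the sulfur at more substituted carbon path, 8.4 kcal/mol, is lower than that on the sulfur at less substituted carbon path, 11.3 kcal/mol.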